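`CC(C)(C)/[N:8]=[CH:5]/[CH:3]=[CH:2]\[O:9][C:4](C)=O`

Let us put the molecule on the board and read it slowly. N8 bears a tert-butyl group and stands double-bonded to C5. C4 is the carbonyl carbon of an acetyl group, with a methyl group on it, and it sits on O9. C5, C3 and C2 make up the bridge between N8 and O9, with C3 and C2 joined by a double bond. Here is the whole step as we draw it: `CC(C)(C)/[N:8]=[CH:5]/[CH:3]=[CH:2]\[O:9][C:4](C)=O>>CC(C)(C)[N:8]([C:4](C)=O)/[CH:5]=[CH:3]\[CH:2]=[O:9]`.

As drawn, from left to right, this step is a 1,5-shift of an acyl group from oxygen to nitrogen.

We read off the drawing that N8-C4 forms and O9-C4 breaks. In the same drawing C5-C3 rises to a double bond and C2-O9 rises to a double bond, while N8-C5 drops to a single bond and C3-C2 drops to a single bond.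

From these structures one would expect an attack of N8 on the carbonyl carbon C4. The forecaster reasoned that the lone pair of N8 would add to C4 and that O9-C4 would lengthen only after this addition. The forecaster concluded that N8-C4 would change before O9-C4. The forecaster pictured a path in two stages: addition of the nitrogen and then expulsion of the oxygen. The forecaster thought that the tert-butyl group on N8 and the cis bridge would raise the barrier. The forecaster judged the nitrogen a modest nucleophile and the ester carbonyl a modest electrophile. Against this, the intramolecular arrangement and the driving force should help. The forecaster argued that this driving force would pull the saddle toward the reactant side, so it expected a central transition state.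

Now we walk the path. For our numbers, unless something else is named, an energy here is an electronic energy at B3LYP-D3(BJ)/def2-SVP in the gas phase, and a barrier is counted from the minimum at the reactant end of the path. The bond orders are of Wiberg's kind, in the IAO basis.

Our eye goes to N8-C4 and O9-C4. 25% into the stretch of the path in which the bonds change, the electronic energy at B3LYP-D3(BJ)/def2-SVP in the gas phase stands at 5.9 kcal/mol above the minimum at the reactant end of the path; N8-C4 is 2.03 Å long (bond order 0.31), O9-C4 is 1.50 Å long (0.77).

Where does the transition state lie? The transition state lies at 37% of the stretch of the path in which the bonds change. The blind forecast that the transition state would be central holds: the two forming and breaking bonds have made 41% of their change in bond order at the transition state, on average: by that measure (under 40% early, over 60% late) it is central; where it lies on the way, in per cent of the stretch, is another measure.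

How high does the path go? The calculation reports a barrier in electronic energy above the minimum at the reactant end of the path at ωB97M-V/def2-TZVP//B3LYP-D3(BJ)/def2-SVP in the gas phase that comes to 9.7 kcal/mol. On the path itself we have a barrier in electronic energy above the minimum at the reactant end of the path at B3LYP-D3(BJ)/def2-SVP in the gas phase that comes to 7.6 kcal/mol. The blind forecast of 27.0 kcal/mol for the barrier in electronic energy above the minimum at the reactant end of the path at B3LYP-D3(BJ)/def2-SVP in the gas phase was 19.4 kcal/mol too high.

Do N8-C4 and O9-C4 change together or one after the other? The blind forecast that N8-C4 would change before O9-C4 along the path does not hold: along the path N8-C4 and O9-C4 change together. N8-C4 reaches half of its change at 40% of the stretch of the path in which the bonds change, and O9-C4 reaches half of its change at 45% of that stretch. As for the shape of the profile, the blind forecast that the path would run in two stages does not hold: the path has a single stage.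

Back to N8-C4 and O9-C4 now. 100% into the stretch of the path in which the bonds change, the electronic energy at B3LYP-D3(BJ)/def2-SVP in the gas phase stands at 7.5 kcal/mol below the minimum at the reactant end of the path; N8-C4 is 1.45 Å long (bond order 0.97), O9-C4 is 2.51 Å long (0.05). The whole step comes to a reaction energy of -8.3 kcal/mol in electronic energy between the minima at the two ends of the path at B3LYP-D3(BJ)/def2-SVP in the gas phase.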